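The chloro member: `Fc1ccc([C:6]#[N+:8][O-:4])cc1.Cl[C:7]#[CH:3]>>Fc1ccc(-[c:6]2[n:8][o:4][cH:3][c:7]2Cl)cc1`

The trifluoromethyl member: `Fc1ccc([C:6]#[N+:8][O-:4])cc1.FC(F)(F)[C:7]#[CH:3]>>Fc1ccc(-[c:6]2[n:8][o:4][cH:3][c:7]2C(F)(F)F)cc1`

Read from left to right, both reactions drawn here are of one class: each is a 1,3-dipolar cycloaddition of a nitrile oxide to an alkyne.

Same in the chloro member and the trifluoromethyl member: the nitrile oxide. It's a benzene ring with fluorine on one carbon and, on the opposite carbon, the three-atom unit C6, N8, O4. As drawn, C6 is triple-bonded to N8, N8 carries the positive charge and O4 the negative one. The partner in each case is a terminal alkyne: C7 triple-bonded to C3, with a hydrogen on C3.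

Two bonds form, C6-C7 and O4-C3, tying the two ends of the three-atom unit to the two alkyne carbons. Note the pairing: C6 goes with C7, the carbon bearing the varied group, and O4 goes with C3, the carbon bearing hydrogen. No bond breaks in the drawing. C6-N8 and C7-C3, triple as drawn in the reactants, are ring bonds in the product, and the formal charges on N8 and O4 are gone.

The one change is the group on C7. The chloro member has a chlorine there; the trifluoromethyl member has a trifluoromethyl group, joined through its carbon. Either way, the group stands directly on a reacting atom, one end of the new C6-C7 bond.

Each product has a five-membered ring of C6, N8, O4, C3 and C7, with N8 bonded to O4. The fluorophenyl ring stands on C6, the hydrogen on C3 and the varied group on C7.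

Electronic energy and the gas phase apply to every barrier here; gaps of 1.0 kcal/mol or less are left uncalled; each structure is the one optimised at B3LYP-D3(BJ)/def2-SVP, whatever the level of its energy; the two barriers have the same kind of zero: the separated molecules. At M06-2X/def2-TZVP the calculation gives 19.6 kcal/mol for the chloro member and 14.0 kcal/mol for the trifluoromethyl member: the trifluoromethyl member has the lower barrier, by 5.6 kcal/mol. At ωB97M-V/def2-TZVP, the chloro member has a barrier of 16.0 kcal/mol and the trifluoromethyl member one of 10.5 kcal/mol, a gap of 5.5 kcal/mol with the trifluoromethyl member as the lower. Set against M06-2X/def2-TZVP, ωB97M-V/def2-TZVP moves the chloro member's barrier by -3.6 kcal/mol and the trifluoromethyl member's by -3.5 kcal/mol: the gap (the trifluoromethyl member's barrier less the chloro member's) goes from -5.6 kcal/mol to -5.5 kcal/mol and so moves by 0.1 kcal/mol. Across 182 counted pairs of 139 reactions in this class, a single barrier moves by a median of 3.1 kcal/mol, the gap of a pair by a median of 0.2 kcal/mol, signs left aside; eight of ten gaps stay within 0.5 kcal/mol; the order that is called at M06-2X/def2-TZVP, in 95 pairs, stands at ωB97M-V/def2-TZVP in 88, is turned round in none and is too close to call in 7; this pair is among those counted. Turning to a further pair of the class, the gap at ωB97M-V/def2-TZVP is usually found within 0.5 kcal/mol of the gap at M06-2X/def2-TZVP; a single barrier is another matter: its median move, 3.1 kcal/mol, is at least twice the gap's, 0.2 kcal/mol; what is counted is what the change of level does to a pair's gap, not the error of either level. This pair's gap moves by 0.1 kcal/mol, within the allowance of 0.5 kcal/mol; the trifluoromethyl member has the lower barrier at M06-2X/def2-TZVP and at ωB97M-V/def2-TZVP alike: the order holds.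

How often such an estimate holds was counted on some computed cases of the class; for further cases it may hold less often.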